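`COC(=O)[C:8](C#N)=[N+:9]=[N-:7].CC[C:4]#[CH:6]`

The ring of atoms in which the bonds change at the saddle point has five members, C8, N9, N7, C6 and C4, and the reaction as drawn carries their labels: `COC(=O)[C:8](C#N)=[N+:9]=[N-:7].CC[C:4]#[CH:6]>>CC[C:4]1=[CH:6][N:7]=[N:9][C@:8]1(C#N)C(=O)OC`. The step drawn here, read from left to right, is a 1,3-dipolar cycloaddition of a diazo compound to an alkyne.

The diazo compound is `COC(=O)[C:8](C#N)=[N+:9]=[N-:7]`. Its carbon C8 bears a methyl ester group and a cyano group and has no hydrogen. C8 is joined by a double bond to N9, and N9 by a double bond to N7, which makes a chain of three atoms. As drawn, N9 has a formal plus charge and the end atom N7 a formal minus charge, so the molecule as a whole is neutral.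

The alkyne is `CC[C:4]#[CH:6]`, a chain of four carbons with its triple bond C4-C6 at the end. C6 is the terminal carbon and bears one hydrogen; C4 bears an ethyl group.

Two bonds form. C8-C4 joins the diazo carbon to the alkyne carbon with the ethyl group. N7-C6 joins the end nitrogen to the alkyne carbon with the hydrogen. C8-N9 drops to a single bond, and C4-C6 drops from a triple bond to a double bond. N9-N7 is drawn as a double bond on both sides of the arrow. Every atom of the two molecules stays in the product, and the ester, cyano and ethyl groups are untouched as drawn.

The product, `CC[C:4]1=[CH:6][N:7]=[N:9][C@:8]1(C#N)C(=O)OC`, holds a new ring closed by C8-C4 and N7-C6, with no formal charge on either nitrogen. C8 now has four single bonds, bears the ester and cyano groups, and is drawn as one of its two mirror forms.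

Both barriers count from the separated molecules, at B3LYP-D3(BJ)/def2-SVP, with geometries and harmonic frequencies of that level, as ideal gases at 298.15 K and 1 atm each; in this class two molecules meet at the saddle point. From electronic to Gibbs free energy a barrier adds three changes: zero-point energy, thermal enthalpy, and entropy times minus the temperature. In electronic energy 15.2 kcal/mol, in free energy 28.3 kcal/mol: this reaction's correction comes to +13.1 kcal/mol. By itself the entropy term is +12.8 kcal/mol: two molecules that moved freely are one unit at the saddle point, and that motion is now vibration. 227 reactions of the class are counted: their median correction is +12.8 kcal/mol, and four of five run from +11.6 kcal/mol to +14.4 kcal/mol; here it lies inside that range. Adding 12.8 kcal/mol to the electronic barrier of each of these reactions gave the one in free energy to within 1.6 kcal/mol in at least four cases in five: the margin to keep. This reaction's own sum, 28.0 kcal/mol, misses the computed 28.3 kcal/mol by 0.3 kcal/mol: inside the margin.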